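Look at the carbon that carries the oxygen in `C[CH2:7][C@@H:1]([O:3][C:4](=[S:8])SC)C(F)(F)F`: C1 bears a trifluoromethyl group, one hydrogen, O3 and C7, and it is a stereocentre as drawn. C7, the neighbouring carbon, is a methylene carbon with a methyl group on it, and H7 is one of its two hydrogens. O3 links C1 to C4, and C4 carries a methylthio group and a doubly bonded sulfur, S8. The reaction as drawn, with its labels, is `CS[C:4]([O:3][C@@H:1](C(F)(F)F)[CH2:7]C)=[S:8]>>C/[CH:7]=[CH:1]\C(F)(F)F.CS[C:4](=[O:3])[SH:8]`. The step drawn here, read from left to right, is a Chugaev elimination.

One molecule stands on the left of the arrow and two stand on the right, with no other reagent drawn. S8 is the atom that takes up the hydrogen: the H7-S8 bond forms and the C7-H7 bond breaks. The C1-O3 bond breaks as well, and this parts the four-carbon fragment from the sulfur-bearing fragment. The C7-C1 bond rises to a double bond. At C4, O3-C4 rises to a double bond and C4-S8 drops to a single bond. At the saddle point the reacting atoms C1, O3, C4, S8, H7 and C7 form a ring of six atoms. The trifluoromethyl group, the methyl group on C7 and the methylthio group on C4 take no part in the bond changes. The alkene `C/[CH:7]=[CH:1]\C(F)(F)F` has C1 bearing the trifluoromethyl group and one hydrogen, and C7 bearing the methyl group and one hydrogen. In `CS[C:4](=[O:3])[SH:8]`, C4 is a carbonyl carbon that keeps its methylthio group, and S8 now bears the former H7.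

Both barriers are electronic energies in the gas phase, counted from the reactant at its lowest located minimum, on geometries from B3LYP-D3(BJ)/def2-SVP. +7.3 kcal/mol: by so much this step's barrier moves from B3LYP-D3(BJ)/def2-SVP, 40.4 kcal/mol, to ωB97M-V/def2-TZVP, 47.7 kcal/mol. Eight of ten of the 94 steps of its class computed alike show a move between +5.3 kcal/mol and +7.6 kcal/mol, with a median of +6.1 kcal/mol: this step lies inside that span. The barrier at B3LYP-D3(BJ)/def2-SVP with the class's median added came within 1.5 kcal/mol of the barrier at ωB97M-V/def2-TZVP in eight of ten or more of these steps: allow for as much on a next step of the class. On this step itself 40.4 kcal/mol with the median added gives 46.5 kcal/mol, 1.2 kcal/mol from the 47.7 kcal/mol at ωB97M-V/def2-TZVP: within that allowance; without the median added the miss is 7.3 kcal/mol; this step is itself among the 94 steps counted.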